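Start with the groups at the reacting atoms in `[CH:4]#[N+:5][CH2-:9].CO[C:1](C)=[CH2:3]>>CO[C@@:1]1(C)[CH:4]=[N:5][CH2:9][CH2:3]1`: the alkene carbon C1 carries a methoxy group and a methyl group, and its partner C3 is a methylene end with two hydrogens. As drawn, from left to right, this step is a 1,3-dipolar cycloaddition of a nitrile ylide to an alkene.

The ylide is a chain of carbon, nitrogen and carbon. Its end C4 carries one hydrogen and is drawn with a triple bond to N5, which bears the formal positive charge. Its other end, C9, carries two hydrogens and the formal negative charge, and a single bond links it to N5. Neither end has a substituent beyond hydrogen. The alkene has four carbons: C1, C3, the methyl carbon and the methoxy carbon. All of its substitution sits on C1, and C3 has none.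

Two bonds form in this step. C4-C1 forms between the ylide end with one hydrogen and the substituted alkene carbon. C9-C3 forms between the ylide end with the negative charge and the methylene end of the alkene. C1-C3 drops to a single bond. The methoxy oxygen stays on C1 and takes part in none of these changes.

The new bonds close a five-membered ring of C1, C4, N5, C9 and C3. The product has no formal charges, and its ring holds a double bond from C4 to nitrogen. C1 now bears the methoxy group, the methyl group and two ring carbons, and it is drawn as a stereocentre.

Gas phase, electronic energies, barriers from the separated molecules; the geometries come from B3LYP-D3(BJ)/def2-SVP. This step's barrier reads 17.2 kcal/mol at B3LYP/def2-SVP and 10.7 kcal/mol at B3LYP-D3(BJ)/def2-SVP, a move by -6.5 kcal/mol. The class's own record, 104 steps computed alike: a median move of -7.1 kcal/mol, eight of ten from -8.1 kcal/mol to -6.3 kcal/mol: this step lies inside that span. In eight of ten or more of these steps the class's median, added to the barrier at B3LYP/def2-SVP, gave the barrier at B3LYP-D3(BJ)/def2-SVP to within 1.0 kcal/mol: on a next step of the class computed alike allow for that much. For this step too the sum came within the allowance: 10.1 kcal/mol, 0.6 kcal/mol from its barrier at B3LYP-D3(BJ)/def2-SVP; without the median added the miss is 6.5 kcal/mol; this step is itself among the 104 steps counted.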